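`CN(C)[C@H]1C[C@H:4]2[CH:1]=[N:3][C@@H:6]1[N:8]=[N:2]2`

C4-N2 and N8-C6 are the two bonds that have to break in `CN(C)[C@H]1C[C@H:4]2[CH:1]=[N:3][C@@H:6]1[N:8]=[N:2]2>>CN(C)[C@H]1C[CH:4]=[CH:1][N:3]=[CH:6]1.[N:2]#[N:8]`. The step drawn here, read from left to right, is a retro-Diels-Alder loss of dinitrogen from the bicyclic adduct of an azine and an alkene. The adduct, `CN(C)[C@H]1C[C@H:4]2[CH:1]=[N:3][C@@H:6]1[N:8]=[N:2]2`, is a cage with C4 and C6 as its bridgehead carbons, joined by three bridges of two atoms each. In one bridge, N2 and N8 are joined by a double bond. In another, C1 and N3 are joined by a double bond, and C1 carries one hydrogen. The third bridge is a methylene next to C4 and a carbon bearing the dimethylamino group next to C6. C4 carries one hydrogen and is bonded to N2, C1 and the methylene. C6 carries one hydrogen and is bonded to N8, N3 and the amine-bearing carbon. The product side holds two separate molecules. One is `[N:2]#[N:8]`, made of N2 and N8 alone, and N2-N8 rises to a triple bond. The other is `CN(C)[C@@H]1[CH:6]=[N:3][CH:1]=[CH:4]C1`, a six-membered ring of five carbons and N3. In that ring, C4-C1 rises to a double bond, C6-N3 rises to a double bond, and N3-C1 drops to a single bond. No new bond joins atoms that were apart in the adduct. The comparison is of electronic energies in the gas phase; both levels are run on one set of geometries, from B3LYP-D3(BJ)/def2-SVP; a reaction energy is the difference between the separate, relaxed molecules of the two sides. At M06-2X/def2-TZVP this step's reaction energy is -35.4 kcal/mol; at ωB97M-V/def2-TZVP it is -33.7 kcal/mol, a shift of +1.7 kcal/mol. Among the 538 steps counted for this class, the same change of level shifts the reaction energy by +2.1 kcal/mol in the median, by +1.8 kcal/mol to +2.5 kcal/mol in eight of ten; among those counted, this step lies under that span. As to a further step of the class, add 2.1 kcal/mol to its reaction energy at M06-2X/def2-TZVP to estimate the one at ωB97M-V/def2-TZVP, with a margin of 0.4 kcal/mol, that span's farthest reach from its median; that margin is on the change of level alone. For this step the rule yields -35.4 kcal/mol plus 2.1 kcal/mol, that is -33.3 kcal/mol; at ωB97M-V/def2-TZVP the calculation gives -33.7 kcal/mol; the difference, 0.4 kcal/mol, is inside the margin; since the margin is the span's longer side, a step beyond the end nearer the median can still lie inside it.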